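Student: When people quote "the barrier" for a hydrogen shift like this one, which number do they mean?

Tutor: Start with the drawing: `C[C:7]([CH3:5])=[C:6](C)[C:2](C#N)=[O:3]>>C[C:7](=[CH2:5])/[C:6](C)=[C:2](/C#N)[OH:3]`. On the left, C7 carries a methyl group and the methyl carbon C5, and it is double-bonded to C6. C6 bears a methyl group of its own and is joined to the carbonyl carbon C2, which holds O3 and a cyano group. On the right, the former H5 sits on O3. The H5-C5 bond breaks and the H5-O3 bond forms. C5-C7 rises to a double bond and C7-C6 drops to a single bond. C6-C2 rises to a double bond and C2-O3 drops to a single bond.

As drawn, from left to right, this step is a [1,5] sigmatropic shift of hydrogen from a methyl group, cis to the carbonyl group, to the oxygen of an enone or enal, giving a dienol.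

From these structures alone, the forecaster reasoned that a strong carbon-hydrogen bond had to be largely broken before the oxygen-hydrogen bond was well formed. It thought the migrating hydrogen would be forced onto a bent path. The forecaster expected the cyano group to make the hydrogens on C5 more acidic. The forecaster concluded that this should ease the climb only somewhat. For the reaction energy, the forecaster assumed that swapping a carbonyl group for an enol would normally cost energy. It expected the cyano group and the conjugated diene to give some of that cost back. The product should then lie only modestly uphill, the forecaster concluded.

Now to your question. Here the level is ωB97M-V/def2-TZVP//B3LYP-D3(BJ)/def2-SVP in the gas phase, energies are told in electronic energy and a barrier is measured from the reactant at its lowest located minimum, save where something else is named. The hydrogen shift has a barrier of 28.5 kcal/mol above the reactant at its lowest located minimum, in electronic energy at ωB97M-V/def2-TZVP//B3LYP-D3(BJ)/def2-SVP in the gas phase. The blind forecast of 42.0 kcal/mol for the barrier in electronic energy above the reactant at its lowest located minimum at ωB97M-V/def2-TZVP//B3LYP-D3(BJ)/def2-SVP in the gas phase came out 13.5 kcal/mol too high.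

The count can begin elsewhere too. The reactant end of the path is a starting point of its own, and from there the same saddle point carries a barrier of 28.1 kcal/mol above the minimum at the reactant end of the path, in electronic energy at ωB97M-V/def2-TZVP//B3LYP-D3(BJ)/def2-SVP in the gas phase.

Now keep the geometries and change the method. The barrier in electronic energy above the reactant at its lowest located minimum in the gas phase, always with the saddle point and the minima on both sides as optimised at B3LYP-D3(BJ)/def2-SVP, comes to 25.3 kcal/mol at B3LYP-D3(BJ)/def2-SVP, 28.2 kcal/mol at M06-2X/6-311+G(d,p), 24.1 kcal/mol at PBE0-D3(BJ)/def2-TZVP, 28.3 kcal/mol at ωB97X-D/def2-TZVP and 28.5 kcal/mol at ωB97M-V/def2-TZVP. Set against the geometry's own level, in electronic energy in the gas phase, the change from B3LYP-D3(BJ)/def2-SVP to M06-2X/6-311+G(d,p)//B3LYP-D3(BJ)/def2-SVP raises the barrier, counted from the reactant at its lowest located minimum, by 2.9 kcal/mol. Likewise, in electronic energy in the gas phase, the change from B3LYP-D3(BJ)/def2-SVP to ωB97X-D/def2-TZVP//B3LYP-D3(BJ)/def2-SVP raises the barrier, counted from the reactant at its lowest located minimum, by 3.0 kcal/mol. For the third functional, in electronic energy in the gas phase, the change from B3LYP-D3(BJ)/def2-SVP to PBE0-D3(BJ)/def2-TZVP//B3LYP-D3(BJ)/def2-SVP lowers the barrier, counted from the reactant at its lowest located minimum, by 1.2 kcal/mol.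

One last variation remains. At B3LYP-D3(BJ)/def2-SVP, in electronic energy, a conductor-like polarizable continuum model of acetonitrile in place of the gas phase moves the barrier, counted from the reactant at its lowest located minimum, by 0.1 kcal/mol: the two values count as about the same. Next, at B3LYP-D3(BJ)/def2-SVP, in electronic energy, the SMD (solvation model based on density) continuum model of acetonitrile in place of the gas phase moves the barrier, counted from the reactant at its lowest located minimum, by 0.2 kcal/mol: the two values count as about the same. Then, at B3LYP-D3(BJ)/def2-SVP, in electronic energy, a conductor-like polarizable continuum model of toluene in place of the gas phase moves the barrier, counted from the reactant at its lowest located minimum, by 0.1 kcal/mol: the two values count as about the same. Also, at B3LYP-D3(BJ)/def2-SVP, in electronic energy, the SMD (solvation model based on density) continuum model of toluene in place of the gas phase moves the barrier, counted from the reactant at its lowest located minimum, by 0.3 kcal/mol: the two values count as about the same.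

And where does the step lead? The step has a reaction energy that comes to 7.0 kcal/mol between the minima at the two ends of the path, in electronic energy at B3LYP-D3(BJ)/def2-SVP in the gas phase. It shows a reaction energy that comes to 5.4 kcal/mol between the minima at the two ends of the path, in electronic energy at ωB97M-V/def2-TZVP//B3LYP-D3(BJ)/def2-SVP in the gas phase. It carries a reaction energy that comes to 5.8 kcal/mol between the reactant and the product, each at its lowest located minimum, in electronic energy at ωB97M-V/def2-TZVP//B3LYP-D3(BJ)/def2-SVP in the gas phase. The blind forecast of 6.0 kcal/mol for the reaction energy in electronic energy between the reactant and the product, each at its lowest located minimum at ωB97M-V/def2-TZVP//B3LYP-D3(BJ)/def2-SVP in the gas phase came out 0.2 kcal/mol too high, which counts as a hit.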